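`CC(=O)OC[C:1]1=[CH:4][C@H:7](C)[N:3]=[N:2][CH2:9]1`

A methyl group sits on C7 and an acetoxymethyl group on C1, in the reaction as drawn: `CC(=O)OC[C:1]1=[CH:4][C@H:7](C)[N:3]=[N:2][CH2:9]1>>CC(=O)OC[C:1](/[CH:4]=[CH:7]\C)=[CH2:9].[N:3]#[N:2]`. As drawn, from left to right, this step is a retro-Diels-Alder loss of dinitrogen from a 3,6-dihydropyridazine to a diene.

What does each reacting atom carry in the reactant? The reactant is a six-membered ring of four carbons and two nitrogens, and its two nitrogens are adjacent and joined by a double bond. N3 is bonded to C7, and N2 is bonded to C9. C7 carries the methyl group and one hydrogen, and it is the one stereocentre of the molecule. C9 is a ring methylene with two hydrogens and no other group. C4 carries one hydrogen and is joined to C1 by the ring's carbon-carbon double bond. C1 carries the acetoxymethyl group, whose ester stands outside the bonds that change.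

Which bonds are lost? Two bonds break, C7-N3 and C9-N2. These are the two carbon-nitrogen bonds of the ring, and with them gone the ring is open and the two nitrogens stand apart as dinitrogen, `N#N`.

What is new in the organic product? The N2-N3 double bond of the ring has become the triple bond of dinitrogen. C4-C1 drops to a single bond, C7-C4 rises to a double bond and C1-C9 rises to a double bond. The product `[CH2:9]=[C:1](/[CH:4]=[CH:7]\C)COC(C)=O` is an open-chain diene: C9 is now a terminal methylene, and C7 is no longer a stereocentre, with C1 and the methyl group drawn on the same side of the C7-C4 double bond.

On geometries from B3LYP-D3(BJ)/def2-SVP throughout: electronic energies in the gas phase, with barriers from the reactant at its lowest located minimum. This step's barrier reads 16.6 kcal/mol at M06-2X/def2-TZVP and 17.8 kcal/mol at ωB97M-V/def2-TZVP, a move by +1.2 kcal/mol. Of its class 326 steps are computed alike: for them that move has a median of +1.1 kcal/mol, and eight of ten lie between +0.9 kcal/mol and +1.5 kcal/mol: this step lies inside that span. A next step of this class computed alike: its barrier at M06-2X/def2-TZVP plus the class's median, give or take 0.4 kcal/mol, is what to expect at ωB97M-V/def2-TZVP: it held in eight of ten or more of these steps. This step's own sum, 17.7 kcal/mol, misses its barrier at ωB97M-V/def2-TZVP by 0.1 kcal/mol: within the allowance.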